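A: One reactant, two ways to cut it. The molecule is `C=[C:3]([OH:5])[N:2](N)[C:6](=O)[OH:1]`: a nitrogen, N2, that bears an amino group, a carboxylic acid carbon C6, and the vinyl carbon C3 with its hydroxyl group. In both channels a hydroxyl group is handed across N2, and the reacting atoms form a ring of four atoms at the saddle point. What differs is which hydroxyl group goes where.

B: Spell out channel 2, with the labels.

A: `C=[C:3](O)[N:2](N)[C:6](=O)[OH:1]>>C=[C:3](O)[OH:1].N[N:2]=[C:6]=O`. The acid hydroxyl oxygen is O1. C3-O1 forms, N2-C3 breaks, C6-O1 breaks. The products are `C=C(O)O` and `NN=C=O`.

B: And channel 1 is the mirror of that idea?

A: `C=[C:3]([OH:5])[N:2](N)[C:6](=O)O>>O=[C:6](O)[OH:5].C=[C:3]=[N:2]N`. Here the hydroxyl oxygen on C3 is O5. C6-O5 forms, N2-C6 breaks, C3-O5 breaks. The products are `O=C(O)O` and `C=C=NN`.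

B: Then the open questions. How stretched are the three bonds at each saddle point, how much of its change has each made, and how high is each barrier?

A: Geometry of channel 2 to begin. Its four-membered ring shows lengths of 1.60 Å for C3-O1 and 1.66 Å for N2-C3 and 1.82 Å for C6-O1 at the transition state of channel 2.

B: Lengths of unlike bonds are awkward to set against each other. What measure do you use for how much a bond has changed?

A: Bond orders: the bond orders are of Wiberg's kind, in the IAO basis, at B3LYP-D3(BJ)/def2-SVP on the data set's geometries. On the new bond and the nitrogen-carbon bond, C3-O1 has made 60% of its change in bond order at the transition state of channel 2, and N2-C3 has made 46% of its change in bond order. For the acid hydroxyl bond, C6-O1 has made 63% of its change in bond order.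

B: What does the calculation say on the two breaking bonds there?

A: At the transition state of channel 2, N2-C3 is less advanced than C6-O1.

B: Now the other saddle point.

A: The ring of channel 1 shows lengths of 1.74 Å for C6-O5 and 1.54 Å for N2-C6 and 1.94 Å for C3-O5 at the transition state of channel 1. In bond orders, C6-O5 has made 44% of its change in bond order, and N2-C6 has made 35% of its change in bond order. For the departing hydroxyl group, C3-O5 has made 64% of its change in bond order.

B: How does C3-O5 stand against the other two?

A: At the transition state of channel 1, C6-O5 is less advanced than C3-O5, and at the transition state of channel 1, N2-C6 is less advanced than C3-O5.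

B: Where does each saddle point sit between its two sides?

A: By the calculation, the transition state is central in both channels.

B: Before any energy, state the convention and whose numbers these are.

A: The convention: unless something else is named, an energy here is an electronic energy at B3LYP-D3/TZVP in the gas phase, and a barrier is counted from the reactant as the data set optimised it on its own. The energies are the RGD1 data set's own, at B3LYP-D3/TZVP; the set assigned each saddle point to its reaction with a trained classifier and reports no path followed from any of them at a DFT level; bond orders and charges are ours, at B3LYP-D3(BJ)/def2-SVP on the data set's geometries.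

B: What does each fragmentation cost overall?

A: The calculation gives this comparison: the reaction energy in electronic energy at B3LYP-D3/TZVP in the gas phase (between the molecules of the two sides, each as the data set optimised it on its own) on channel 2, 36.6 kcal/mol, is higher than that on channel 1, 34.0 kcal/mol.

B: And the barriers?

A: By the calculation, going from channel 1 to channel 2 raises the barrier in electronic energy at B3LYP-D3/TZVP in the gas phase (above the reactant as the data set optimised it on its own) by 4.9 kcal/mol, from 76.2 kcal/mol to 81.1 kcal/mol.

B: The verdict, then?

A: On these computed barriers, channel 1 is favoured over channel 2, of the channels that the data set holds from this reactant.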